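`Cl[C:8]#[N+:6][O-:9].CO[C:3]1=[CH:1]CCCC1`

Both reactions join chloronitrile oxide, `[O-:9][N+:6]#[C:8]Cl`, to a cyclohexene at the ring double bond between C1 and C3. C1 carries a hydrogen. C3 carries the group that varies: a methoxy group in `CO[C:3]1=[CH:1]CCCC1` and an acetyl group in `CC(=O)[C:3]1=[CH:1]CCCC1`. The change therefore sits directly on an atom that gains a bond. In the dipole, C8 bears the chlorine, N6 stands in the middle and O9 is the other end. Two new bonds form, C8-C1 and O9-C3, and the reacting atoms C8, N6, O9, C3 and C1 make up a ring of five atoms at the transition state.

The forecaster reasoned that the chlorine would draw electron density from the dipole and leave C8 electrophilic. The forecaster expected the methoxy group to push density into the double bond and concentrate it on C1 for the attack on C8. The forecaster expected the acetyl group to withdraw density from the double bond, and it reasoned that conjugation with the carbonyl would be lost as C3 pyramidalized. From the structures alone the forecaster expected the methoxy member to have the clearly lower barrier, and it guessed a definite size for the gap.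

The level is ωB97M-V/def2-TZVP//B3LYP-D3(BJ)/def2-SVP in the gas phase and the energies are given in electronic energy, unless something else is named; a barrier is counted from the separated molecules. The blind forecast that the methoxy member would have the lower barrier does not hold: the barrier in electronic energy above the separated molecules at ωB97M-V/def2-TZVP//B3LYP-D3(BJ)/def2-SVP in the gas phase for the methoxy member, 10.2 kcal/mol, is higher than that for the acetyl member, 8.2 kcal/mol. On the size of the gap, the blind forecast of 3.0 kcal/mol for the gap by which the methoxy member would lie below the other, both barriers taken in electronic energy above the separated molecules at ωB97M-V/def2-TZVP//B3LYP-D3(BJ)/def2-SVP in the gas phase, came out 5.0 kcal/mol too large. Passing from methoxy to acetyl on C3, the barrier in electronic energy above the separated molecules at ωB97M-V/def2-TZVP//B3LYP-D3(BJ)/def2-SVP in the gas phase of the acetyl member lies 2.0 kcal/mol below that of the methoxy member.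

What do the two transition states look like? By bond order is meant the Wiberg bond order in the IAO basis, at B3LYP-D3(BJ)/def2-SVP. The transition state is early in both members. The varied group stands on C3. The bonds to ask about are O9-C3, at that carbon, and C8-C1, at its neighbour. For this pair of bonds, the two members are about the same in the mean share of their change in bond order that the two forming bonds have made, the share of its change in bond order that C8-C1 has made and the share of its change in bond order that O9-C3 has made, all at the transition state. How evenly do the two bonds change? The synchronicity at the transition state of the acetyl member, 0.73, is larger than that at the transition state of the methoxy member, 0.63.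

The step ends in the fused products `CO[C@:3]12CCCC[C@H:1]1[C:8](Cl)=[N:6][O:9]2` and `CC(=O)[C@@:3]12CCCC[C@@H:1]1[C:8](Cl)=[N:6][O:9]2`, where a new ring of five atoms shares C1 and C3 with the ring of six. Over the whole step, the reaction energy in electronic energy between the separate, relaxed molecules of the two sides at ωB97M-V/def2-TZVP//B3LYP-D3(BJ)/def2-SVP in the gas phase for the methoxy member, -64.8 kcal/mol, is lower than that for the acetyl member, -60.2 kcal/mol. Set beside the barriers above, the barrier in electronic energy above the separated molecules at B3LYP-D3(BJ)/def2-SVP in the gas phase for the methoxy member, 4.1 kcal/mol, is higher than that for the acetyl member, 2.6 kcal/mol.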